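How high is the barrier of the step `CO/[CH:5]=[CH:9]/CCC/[CH:6]=[CH:8]/[C:1](F)=[CH2:4]>>CO[C@@H:5]1[CH2:4][C:1](F)=[CH:8][C@H:6]2CCC[C@H:9]21`, how long are its two forming bonds at the transition state, and where on the path does that transition state lie?

The forecaster could see the structures and the bonds that change, and it could see no number of the calculation. The step drawn here, read from left to right, is an intramolecular Diels-Alder reaction. Two bonds form, C4-C5 and C6-C9. The atoms C4, C1, C8 and C6 make up the diene, which carries the fluorine on C1. The atoms C5 and C9 make up the dienophile, which carries the methoxy group on C5. A chain of three carbons links C9 to C6. The product as drawn holds a six-membered ring fused to a five-membered ring.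

The forecaster reasoned that the methoxy group would make the dienophile electron rich and that the fluorine would also donate into the diene. It expected a poor match between the partners, and it thought that the tether would spare the entropic cost and leave the electronic one. For the forming bonds, it reasoned that the tether would hold C6 and C9 close and that these two carbons would be the more polarized pair, so C6-C9 should be the shorter forming bond. It expected the longer forming bond to be C4-C5 between the remote diene terminus and the methoxy carbon. The forecaster expected both bonds to remain stretched and the diene to be only partly flattened, and it concluded that the transition state would be central.

Turning to the calculation, what follows is electronic energy at ωB97M-V/def2-TZVP on geometries from B3LYP-D3(BJ)/def2-SVP in the gas phase, with each barrier counted from the reactant at its lowest located minimum, wherever nothing else is named. The step has a barrier that comes to 33.5 kcal/mol in electronic energy above the reactant at its lowest located minimum at ωB97M-V/def2-TZVP//B3LYP-D3(BJ)/def2-SVP in the gas phase. The blind forecast of 27.0 kcal/mol for the barrier in electronic energy above the reactant at its lowest located minimum at ωB97M-V/def2-TZVP//B3LYP-D3(BJ)/def2-SVP in the gas phase was 6.5 kcal/mol too low. The same step carries a reaction energy of -35.5 kcal/mol in electronic energy between the reactant and the product, each at its lowest located minimum at ωB97M-V/def2-TZVP//B3LYP-D3(BJ)/def2-SVP in the gas phase.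

The ring fusion at the transition state is cis. The optimised saddle point has C4-C5 measuring 2.33 Å at the transition state. The forecast of 2.45 Å for C4-C5 was 0.12 Å too long, which counts as a hit. The second forming bond is C6-C9 measuring 2.16 Å. The forecast of 2.15 Å for C6-C9 was 0.01 Å too short, which counts as a hit. For scale, the path ends with C4-C5 measuring 1.53 Å at the product end of the path and C6-C9 measuring 1.55 Å.

For the progress of the bonds, bond orders are Wiberg bond orders in the IAO basis and charges are IAO charges, at B3LYP-D3(BJ)/def2-SVP. The saddle point shows C4-C5 with a bond order of 0.33 at the transition state and C6-C9 with a bond order of 0.41. Along the diene stand C1-C8 with a bond order of 1.36, C4-C1 with a bond order of 1.47 and C8-C6 with a bond order of 1.42. Across the dienophile stands C5-C9 with a bond order of 1.42. C4-C5 has covered 34% of the way to its product bond order, and C6-C9 has covered 42% of the way to its product bond order. The two forming bonds have made 38% of their change in bond order on average, with a synchronicity of 0.89 at the transition state. The path runs in one stage. As to the look of the saddle point, the blind forecast that the transition state would be central does not hold: this is an early transition state.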